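On the diazo ketone `CC(=O)[CH:6]=[N+:8]=[N-:2]` an acetyl group sits on C6, the carbon at one end of the chain of C6, N8 and N2. The alkyne `[CH:9]#[C:1]C1CC1` has a cyclopropyl group on C1 and a hydrogen on C9. In the other member the alkyne is `[CH:9]#[C:1]COC`, with a methoxymethyl group on C1. The reaction as drawn for the cyclopropyl member is `CC(=O)[CH:6]=[N+:8]=[N-:2].C1CC1[C:1]#[CH:9]>>CC(=O)[C@@H:6]1[N:8]=[N:2][C:1](C2CC2)=[CH:9]1`. Two bonds form, C6-C9 and N2-C1, and they close a ring of five atoms. C6-N8 drops to a single bond, and C1-C9 drops from a triple to a double bond.

The one difference sits on C1, an atom that gains a bond. Everything else, the acetyl group on C6 included, is the same in both members.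

What should that one group do? The forecaster reasoned that the acetyl group would leave C6 short of electrons. It reasoned that the alkyne's filled orbital would feed the dipole's empty one, so a more electron-rich alkyne should react faster. It thought a cyclopropyl ring would donate through its bent bonds much as a vinyl group would. It expected a methoxymethyl group to donate nothing and to pull slightly through its oxygen. The forecaster concluded that the cyclopropyl alkyne would have the lower barrier, and it guessed a size for the gap.

What follows is electronic energy at ωB97M-V/def2-TZVP on geometries from B3LYP-D3(BJ)/def2-SVP in the gas phase, with each barrier counted from the separated molecules, wherever nothing else is named. On the sign of the effect, the blind forecast that the cyclopropyl member would have the lower barrier does not hold: the barrier in electronic energy above the separated molecules at ωB97M-V/def2-TZVP//B3LYP-D3(BJ)/def2-SVP in the gas phase for the methoxymethyl member, 16.6 kcal/mol, is lower than that for the cyclopropyl member, 18.2 kcal/mol. The blind forecast of 2.0 kcal/mol for the gap by which the cyclopropyl member would lie below the other, both barriers taken in electronic energy above the separated molecules at ωB97M-V/def2-TZVP//B3LYP-D3(BJ)/def2-SVP in the gas phase, came out 3.6 kcal/mol too large. Set side by side, the barrier in electronic energy above the separated molecules at ωB97M-V/def2-TZVP//B3LYP-D3(BJ)/def2-SVP in the gas phase of the cyclopropyl member lies 1.6 kcal/mol above that of the methoxymethyl member.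

What, then, do the two transition states look like? The changed group sits on C1, and the bond that reaches C1 is N2-C1. The partner bond to ask about is C6-C9. The charges are IAO charges and the bond orders are of Wiberg's kind, in the IAO basis, at B3LYP-D3(BJ)/def2-SVP. The transition state is early in both members. Across the pair, the two members are about the same in the share of its change in bond order that C6-C9 has made, the share of its change in bond order that N2-C1 has made, the charge on C6, the charge on N2 and the charge on C9, all at the transition state. On C1 itself, the charge on C1 at the transition state of the methoxymethyl member, -0.08 e, is more negative than that at the transition state of the cyclopropyl member, -0.05 e.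

Where does the step end? At the end of the path stand `CC(=O)[C@H]1C=C(C2CC2)N=N1` and `COCC1=C[C@H](C(C)=O)N=N1`, each with a ring of five atoms. The reaction energy in electronic energy between the separate, relaxed molecules of the two sides at ωB97M-V/def2-TZVP//B3LYP-D3(BJ)/def2-SVP in the gas phase for the methoxymethyl member, -50.2 kcal/mol, is lower than that for the cyclopropyl member, -49.1 kcal/mol.

And how far does the effect hang on the level? At the level of the geometries, the barrier in electronic energy above the separated molecules at B3LYP-D3(BJ)/def2-SVP in the gas phase for the methoxymethyl member, 13.0 kcal/mol, is lower than that for the cyclopropyl member, 14.8 kcal/mol.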